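Three bonds have to be made and two broken in the step `C/[CH:7]=[CH:6]/OC(F)(F)F.Fc1c(F)c(F)c([C:8](=[O:2])[O:4][OH:1])c(F)c1F>>C[C@@H:7]1[C@@H:6](OC(F)(F)F)[O:1]1.Fc1c(F)c(F)c([C:8]([OH:2])=[O:4])c(F)c1F`: C7-O1, C6-O1 and H1-O2 form, while O1-H1 and O1-O4 break.

As drawn, from left to right, this step is an epoxidation of an alkene by a peracid (the Prilezhaev reaction).

The structures say which atom goes where. O1 is the oxygen bonded to O4 and H1 in the peracid, and in the product it bridges C7 and C6 in a three-membered ring of two carbons and one oxygen. C7 bears the methyl group, and C6 bears the oxygen that holds the trifluoromethyl group. O4 stays on C8, and H1 ends up on O2, the oxygen drawn double to C8 in the peracid. As drawn, C7-C6 drops to a single bond, C8-O2 drops to a single bond, and O4-C8 rises to a double bond. The ring with five fluorine atoms stands unchanged on both sides.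

The saddle point of this step and the minima on both sides were optimised at B3LYP-D3(BJ)/def2-SVP in the gas phase; each further level below is a single point on those geometries. How high is the barrier at that level? What does a change of basis set or of functional do to the number, and by how much? The level is B3LYP-D3(BJ)/def2-SVP in the gas phase and the energies are given in electronic energy, unless something else is named; a barrier is counted from the separated molecules.

The shifts come ahead of the barriers themselves. A change of basis set is the opening case: set against B3LYP-D3(BJ)/def2-SVP, B3LYP-D3(BJ)/6-31G(d)//B3LYP-D3(BJ)/def2-SVP lowers the barrier, counted from the separated molecules, by 2.2 kcal/mol, both in electronic energy in the gas phase. A change of functional on that basis set is next: set against B3LYP-D3(BJ)/def2-SVP, M06-2X/6-31G(d)//B3LYP-D3(BJ)/def2-SVP raises the barrier, counted from the separated molecules, by 12.7 kcal/mol, both in electronic energy in the gas phase. The same functional on another basis set makes the third case: set against B3LYP-D3(BJ)/def2-SVP, M06-2X/def2-TZVP//B3LYP-D3(BJ)/def2-SVP raises the barrier, counted from the separated molecules, by 15.6 kcal/mol, both in electronic energy in the gas phase. The remaining level puts a further functional on the basis set of the geometry's own level: set against B3LYP-D3(BJ)/def2-SVP, ωB97X-D/def2-SVP//B3LYP-D3(BJ)/def2-SVP raises the barrier, counted from the separated molecules, by 10.1 kcal/mol, both in electronic energy in the gas phase.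

Now the barriers themselves, in the same order of levels. The starting point is an 11.2 kcal/mol barrier above the separated molecules, in electronic energy at B3LYP-D3(BJ)/def2-SVP in the gas phase. The change of basis set leaves a 9.0 kcal/mol barrier above the separated molecules, in electronic energy at B3LYP-D3(BJ)/6-31G(d)//B3LYP-D3(BJ)/def2-SVP in the gas phase. The change of functional on that basis set leaves a 23.9 kcal/mol barrier above the separated molecules, in electronic energy at M06-2X/6-31G(d)//B3LYP-D3(BJ)/def2-SVP in the gas phase. The next case carries a 26.8 kcal/mol barrier above the separated molecules, in electronic energy at M06-2X/def2-TZVP//B3LYP-D3(BJ)/def2-SVP in the gas phase. The remaining level carries a 21.3 kcal/mol barrier above the separated molecules, in electronic energy at ωB97X-D/def2-SVP//B3LYP-D3(BJ)/def2-SVP in the gas phase.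

What lies between the two sides of the step, taken in the same order of levels? The starting point is a reaction energy between the separate, relaxed molecules of the two sides, in electronic energy at B3LYP-D3(BJ)/def2-SVP in the gas phase that comes to -53.3 kcal/mol. Next stands a reaction energy between the separate, relaxed molecules of the two sides, in electronic energy at B3LYP-D3(BJ)/6-31G(d)//B3LYP-D3(BJ)/def2-SVP in the gas phase that comes to -51.3 kcal/mol. The change of functional brings a reaction energy between the separate, relaxed molecules of the two sides, in electronic energy at M06-2X/6-31G(d)//B3LYP-D3(BJ)/def2-SVP in the gas phase that comes to -59.1 kcal/mol. The next case brings a reaction energy between the separate, relaxed molecules of the two sides, in electronic energy at M06-2X/def2-TZVP//B3LYP-D3(BJ)/def2-SVP in the gas phase that comes to -58.3 kcal/mol. The remaining level brings a reaction energy between the separate, relaxed molecules of the two sides, in electronic energy at ωB97X-D/def2-SVP//B3LYP-D3(BJ)/def2-SVP in the gas phase that comes to -59.3 kcal/mol. Outside that comparison, ωB97M-V/def2-TZVP, which benchmarks usually find more accurate, gives this step a barrier of 23.0 kcal/mol on the same geometries. ωB97M-V/def2-TZVP also gives this step a reaction energy of -55.4 kcal/mol, though there it is not clearly the better level.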